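How high is the barrier of this step, and on what does that number depend?

The structures come first: `O=[C:4]=[CH:9]c1cccs1.C(c1cccs1)=[C:7]=[O:6]>>O=[C:4]1[C@@H:9](c2cccs2)/[C:7](=C/c2cccs2)[O:6]1`. In one partner C4 is the ketene carbon, and its neighbour C9 bears a hydrogen and a thiophene ring. In the other partner C7 is the ketene carbon, bonded to O6 and to a carbon that holds the second thiophene ring. C9-C7 and C4-O6 are new bonds. C9-C4 drops to a single bond, and so does C7-O6. The product holds a four-membered ring with an exocyclic double bond. As drawn, from left to right, this step is a [2+2] cycloaddition of two ketenes to a 4-alkylidene beta-lactone (the diketene type).

How high does the saddle point between these structures lie? Does its height change with the kind of energy, and with the point from which it is counted?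

Barriers are counted from the separated molecules; unless something else is named they are given in electronic energy, in the gas phase, at ωB97M-V/def2-TZVP//B3LYP-D3(BJ)/def2-SVP. The calculation gives a barrier of 16.1 kcal/mol in electronic energy above the separated molecules at ωB97M-V/def2-TZVP//B3LYP-D3(BJ)/def2-SVP in the gas phase.

Zero-point energy is the vibrational energy that a molecule keeps even in its lowest vibrational state. With this term the step has a barrier of 17.6 kcal/mol in electronic energy with zero-point energy above the separated molecules at ωB97M-V/def2-TZVP//B3LYP-D3(BJ)/def2-SVP in the gas phase.

Next the saddle point stands at a barrier of 17.1 kcal/mol in enthalpy above the separated molecules at ωB97M-V/def2-TZVP//B3LYP-D3(BJ)/def2-SVP in the gas phase.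

The step then faces a barrier of 31.1 kcal/mol in free energy (harmonic, 1 atm) above the separated molecules at ωB97M-V/def2-TZVP//B3LYP-D3(BJ)/def2-SVP in the gas phase.

What does the treatment of the low modes do? It brings a barrier of 31.9 kcal/mol in free energy (low modes after Grimme, 1 atm) above the separated molecules at ωB97M-V/def2-TZVP//B3LYP-D3(BJ)/def2-SVP in the gas phase.

The standard state is the remaining setting. The series ends with a barrier of 30.0 kcal/mol in free energy (low modes after Grimme, 1 M) above the separated molecules at ωB97M-V/def2-TZVP//B3LYP-D3(BJ)/def2-SVP in the gas phase.

From where is the barrier counted? The same saddle point also has a barrier of 23.3 kcal/mol in electronic energy above the complex of the two partners at ωB97M-V/def2-TZVP//B3LYP-D3(BJ)/def2-SVP in the gas phase. Counted from the complex of the two partners the barrier in electronic energy at B3LYP-D3(BJ)/def2-SVP in the gas phase is 9.1 kcal/mol higher than counted from the separated molecules. One caution: in a basis of this size each partner borrows the other's basis functions once the two are close, which lowers the complex and the transition state by a few kcal/mol against the separated molecules (basis-set superposition).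

Where does the step lead? It ends at the product, with a reaction energy of -23.6 kcal/mol in electronic energy between the minima at the two ends of the path at ωB97M-V/def2-TZVP//B3LYP-D3(BJ)/def2-SVP in the gas phase, and with a reaction energy of -20.6 kcal/mol in electronic energy between the minima at the two ends of the path at B3LYP-D3(BJ)/def2-SVP in the gas phase.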